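`CC(=O)/[CH:4]=[N+:2](/C)[O-:5].CC(=O)N[CH:3]=[CH2:8]`

Two new bonds have to be made, C4-C8 and O5-C3, in the step drawn as `CC(=O)/[CH:4]=[N+:2](/C)[O-:5].CC(=O)N[CH:3]=[CH2:8]>>CC(=O)N[C@H:3]1[O:5][N:2](C)[C@@H:4](C(C)=O)[CH2:8]1`. No bond breaks as drawn: C4-N2 drops to a single bond and C8-C3 drops to a single bond. The step drawn here, read from left to right, is a 1,3-dipolar cycloaddition of a nitrone to an alkene.

Which atoms meet? On one side stands C4, which carries the acetyl group and is doubly bonded to N2. N2 holds a formal plus charge, a methyl group and O5, and O5 holds a formal minus charge. On the other side stands the alkene, with C3, which carries the acetamido nitrogen, and C8, its methylene end. C8 joins C4 and O5 joins C3. In the product both formal charges are gone.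

Where was the saddle point located? It and the minima on both sides were optimised at B3LYP-D3(BJ)/def2-SVP, and the other levels here are single points on those structures. At the saddle point the reacting atoms form a ring of five atoms, and its shape is exo, with the carbonyl of the acetyl group on C4 turned s-trans to the C4-N2 bond.

What does each other level do to the barrier of this one saddle point? The level is B3LYP-D3(BJ)/def2-SVP in the gas phase, the energies are given in electronic energy and a barrier is counted from the separated molecules, unless something else is named. The first level keeps the basis set of the reference: with B3LYP-D3(BJ)/def2-SVP as the reference, B3LYP/def2-SVP//B3LYP-D3(BJ)/def2-SVP gives a barrier, counted from the separated molecules, that is 10.4 kcal/mol higher, in electronic energy in the gas phase. Two levels with a new functional come next. For the first of these, with B3LYP-D3(BJ)/def2-SVP as the reference, M06-2X/6-311+G(d,p)//B3LYP-D3(BJ)/def2-SVP gives a barrier, counted from the separated molecules, that is 3.2 kcal/mol higher, in electronic energy in the gas phase. For the second, with B3LYP-D3(BJ)/def2-SVP as the reference, M06-2X/def2-TZVP//B3LYP-D3(BJ)/def2-SVP gives a barrier, counted from the separated molecules, that is 5.7 kcal/mol higher, in electronic energy in the gas phase. Two levels with a further functional close the series. For the first of this pair, with B3LYP-D3(BJ)/def2-SVP as the reference, ωB97X-D/def2-SVP//B3LYP-D3(BJ)/def2-SVP gives a barrier, counted from the separated molecules, that is 2.2 kcal/mol higher, in electronic energy in the gas phase. For the second, with B3LYP-D3(BJ)/def2-SVP as the reference, ωB97X-D/def2-TZVP//B3LYP-D3(BJ)/def2-SVP gives a barrier, counted from the separated molecules, that is 7.0 kcal/mol higher, in electronic energy in the gas phase.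

How high, then, does the barrier stand at each of these levels, with the reference in front? One set of structures, the saddle point and the minima on both sides as optimised at B3LYP-D3(BJ)/def2-SVP, gives a barrier in electronic energy above the separated molecules in the gas phase of 6.0 kcal/mol at B3LYP-D3(BJ)/def2-SVP, 16.4 kcal/mol at B3LYP/def2-SVP, 9.2 kcal/mol at M06-2X/6-311+G(d,p), 11.7 kcal/mol at M06-2X/def2-TZVP, 8.2 kcal/mol at ωB97X-D/def2-SVP and 13.0 kcal/mol at ωB97X-D/def2-TZVP.

Now the reaction energies, in the same order of levels. Start with a reaction energy of -29.6 kcal/mol at B3LYP-D3(BJ)/def2-SVP in the gas phase, in electronic energy, between the separate, relaxed molecules of the two sides. Then comes a reaction energy of -22.1 kcal/mol at B3LYP/def2-SVP//B3LYP-D3(BJ)/def2-SVP in the gas phase, in electronic energy, between the separate, relaxed molecules of the two sides. Next stands a reaction energy of -35.7 kcal/mol at M06-2X/6-311+G(d,p)//B3LYP-D3(BJ)/def2-SVP in the gas phase, in electronic energy, between the separate, relaxed molecules of the two sides, and beside it a reaction energy of -33.3 kcal/mol at M06-2X/def2-TZVP//B3LYP-D3(BJ)/def2-SVP in the gas phase, in electronic energy, between the separate, relaxed molecules of the two sides. The remaining pair is a reaction energy of -37.6 kcal/mol at ωB97X-D/def2-SVP//B3LYP-D3(BJ)/def2-SVP in the gas phase, in electronic energy, between the separate, relaxed molecules of the two sides and a reaction energy of -31.1 kcal/mol at ωB97X-D/def2-TZVP//B3LYP-D3(BJ)/def2-SVP in the gas phase, in electronic energy, between the separate, relaxed molecules of the two sides.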